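In `O=C[C@]1(F)C[C@H:8]2[CH:2]=[CH:6][C@@H:9]1[C:1](=O)[O:5]2>>O=[C:1]=[O:5].O=C[C@]1(F)C[CH:8]=[CH:2][CH:6]=[CH:9]1`, a bridging ester group joins C9 through its carbonyl carbon C1 and C8 through its ring oxygen O5; C9 and C8 each carry one hydrogen, and C9 is bonded to alkene carbon C6, C8 to alkene carbon C2. The step drawn here, read from left to right, is a retro-Diels-Alder loss of carbon dioxide from the bicyclic adduct of a 2-pyrone and an alkene. The reactant is bicyclic, with C8 and C9 as bridgeheads and three two-atom bridges: C2 and C6, joined by a double bond; O5 and C1 of the ester group; and a methylene group bonded to a carbon that bears fluorine and a formyl group. That substituted carbon is bonded to C9, and the methylene group to C8. Two molecules stand on the product side. One is carbon dioxide, built from C1, O5 and the carbonyl oxygen of the ester group. The other is a six-membered carbon ring with two carbon-carbon double bonds, a methylene group, and fluorine and a formyl group on one ring carbon. The two bonds that break are C9-C1 and C8-O5. O5-C1 rises to a double bond, C9-C6 and C2-C8 each rise to a double bond, and C6-C2 drops to a single bond. Each reaction energy is taken between the separate, relaxed molecules of the two sides; the comparison is of electronic energies in the gas phase; only the level of the energy changes: the geometries are those of B3LYP-D3(BJ)/def2-SVP. This step's reaction energy is -5.3 kcal/mol at B3LYP-D3(BJ)/def2-SVP and -4.1 kcal/mol at ωB97M-V/def2-TZVP: a shift of +1.2 kcal/mol. Among the 384 steps counted for this class, the shift has a median of +1.5 kcal/mol, eight of ten from +0.7 kcal/mol to +2.7 kcal/mol; among those counted, this step lies inside that span. Given a further step of the class, the reaction energy at ωB97M-V/def2-TZVP is estimated as the one at B3LYP-D3(BJ)/def2-SVP plus 1.5 kcal/mol, give or take 1.2 kcal/mol, as far as that span reaches from the median; such a margin covers the move from one level to the other and says nothing of the error left at the second. Worked on this step, -5.3 kcal/mol plus 1.5 kcal/mol makes -3.8 kcal/mol; at ωB97M-V/def2-TZVP the calculation gives -4.1 kcal/mol; 0.3 kcal/mol apart, inside the margin.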